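Read the two drawings side by side: `[CH2:6]=[CH:4][C@H:8]([O:7][C:1](=[CH2:3])C)C(=O)OC` and `[CH2:6]=[CH:4][C@@H:8](C)[O:7][C:1](=[CH2:3])C`. Each has O7 bonded to C1, which carries a methyl group and the methylene end C3, and to C8, which carries the vinyl carbons C4 and C6. The one difference sits on C8: a methoxycarbonyl group in the first, a methyl group in the second. That group stands directly on a reacting atom. O7-C8 breaks and C3-C6 forms, and the reacting atoms make a boat-shaped ring of six atoms in both members. C8-C4 rises to a double bond, which lies next to the group on C8; C1-O7 also rises to a double bond, and C1-C3 and C4-C6 drop to single bonds.

The forecaster reasoned that the breaking of O7-C8 would leave the allyl fragment C8-C4-C6 with some positive and some radical character. It expected the methyl group on C8 to give only mild help through weak electron donation. The forecaster thought the ester group would pull electron density away from that fragment, and that this alone would raise the barrier. It argued that the carbonyl should also come into conjugation with the developing C8-C4 double bond, and that this gain would outweigh the penalty. The forecaster concluded that the ester member would have the lower barrier, by a margin trimmed because the penalty would cancel part of the benefit.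

Barriers are counted from the reactant at its lowest located minimum; unless something else is named they are given in electronic energy, in the gas phase, at ωB97M-V/def2-TZVP//B3LYP-D3(BJ)/def2-SVP. The blind forecast that the methoxycarbonyl member would have the lower barrier holds: the barrier in electronic energy above the reactant at its lowest located minimum at ωB97M-V/def2-TZVP//B3LYP-D3(BJ)/def2-SVP in the gas phase for the methyl member, 35.5 kcal/mol, is higher than that for the methoxycarbonyl member, 34.0 kcal/mol. As to the size, the blind forecast of 1.5 kcal/mol for the gap by which the methoxycarbonyl member would lie below the other, both barriers taken in electronic energy above the reactant at its lowest located minimum at ωB97M-V/def2-TZVP//B3LYP-D3(BJ)/def2-SVP in the gas phase, came out exactly right, which counts as a hit. With the methoxycarbonyl group on C8 in place of the methyl group, the barrier in electronic energy above the reactant at its lowest located minimum at ωB97M-V/def2-TZVP//B3LYP-D3(BJ)/def2-SVP in the gas phase of the methoxycarbonyl member lies 1.5 kcal/mol below that of the methyl member.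

Now the transition states. Bond orders are Wiberg bond orders in the IAO basis, at B3LYP-D3(BJ)/def2-SVP. The changed carbon C8 carries the breaking bond, O7-C8. Here the two members are about the same in the mean share of their change in bond order that the two forming and breaking bonds have made and the share of its change in bond order that O7-C8 has made, all at the transition state. The forming bond comes next: the share of its change in bond order that C3-C6 has made at the transition state of the methyl member, 29%, is larger than that at the transition state of the methoxycarbonyl member, 23%. Inside each member, O7-C8 is further along than C3-C6 at the transition state of the methyl member, and at the transition state of the methoxycarbonyl member, C3-C6 is less advanced than O7-C8. On how evenly the bonds change, the synchronicity at the transition state of the methoxycarbonyl member, 0.59, is smaller than that at the transition state of the methyl member, 0.66. At the products, the reaction energy in electronic energy between the separate, relaxed molecules of the two sides at ωB97M-V/def2-TZVP//B3LYP-D3(BJ)/def2-SVP in the gas phase for the methyl member, -18.9 kcal/mol, is higher than that for the methoxycarbonyl member, -23.8 kcal/mol. The final pair of numbers comes from the method that gave the geometries: the barrier in electronic energy above the reactant at its lowest located minimum at B3LYP-D3(BJ)/def2-SVP in the gas phase for the methyl member, 28.8 kcal/mol, is higher than that for the methoxycarbonyl member, 26.0 kcal/mol.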